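Take the drawing and read off what sits at the reacting atoms: `Brc1ccc[n:1]c1.C1CC1[C:4](=[O:8])[O:7][OH:5]>>Brc1ccc[n+:1]([O-:5])c1.C1CC1[C:4]([OH:8])=[O:7]`. The step drawn here, read from left to right, is an oxidation of a pyridine at nitrogen to its N-oxide by a peracid. What sits at N1? It is the ring nitrogen of the pyridine, bonded to two ring carbons, and it carries no formal charge and no hydrogen as drawn. Each of those two ring carbons bears a hydrogen, and the bromine stands on the next carbon round from one of them. And on the other molecule? C4 bears a cyclopropane ring, a double bond to O8 and a single bond to O7; O7 is joined to O5, and O5 bears H5. Which bonds change? Two form and two break: O5-O7 breaks and N1-O5 forms, while O5-H5 breaks and H5-O8 forms. At C4, O7-C4 rises to a double bond and C4-O8 drops to a single bond. What is new in the products? N1 bears O5, with a formal plus charge on N1 and a formal minus charge on O5, and the peracid has become a carboxylic acid with its hydroxyl group at O8. In this class two molecules meet at the saddle point; its barriers here are measured from the separated molecules, at B3LYP-D3(BJ)/def2-SVP, on that level's own geometries and harmonic frequencies, each gas ideal at 1 atm, 298.15 K. To the electronic barrier are added the changes in zero-point energy and thermal enthalpy and the entropy term, which is minus the temperature times the change in entropy. On this step a correction of +10.5 kcal/mol links the electronic barrier, 14.1 kcal/mol, to the barrier in free energy, 24.6 kcal/mol. Taken alone the entropy term amounts to +10.7 kcal/mol; joining two freely moving molecules into one unit at the saddle point trades translation and rotation for vibration. A median correction of +10.2 kcal/mol comes from 58 counted steps of the class; the range +9.7 kcal/mol to +12.4 kcal/mol covers four of five; the step told here lies inside that range. With only the electronic barrier of a further step in hand: add 10.2 kcal/mol, keep 2.2 kcal/mol as margin; at least four of five counted steps lay inside. Checked on this step itself: 24.3 kcal/mol from the rule, 24.6 kcal/mol from the calculation, a distance of 0.3 kcal/mol, inside the margin.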